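`N#CC[CH2:1][C:3]Cl`

Start with the left-hand side as drawn, and look at what sits on the two reacting carbons. C3 carries a chlorine atom and one bond to C1, and it bears no hydrogen: this is the carbene carbon. C1 carries two hydrogens, one of them H1, and a methylene carbon that in turn bears the cyano group. Here is the step: `N#CC[CH2:1][C:3]Cl>>N#CC/[CH:1]=[CH:3]\Cl`. As drawn, from left to right, this step is a 1,2-shift of hydrogen in a singlet carbene.

What must change? H1-C3 forms and H1-C1 breaks. C1-C3 rises to a double bond in the drawing. Everything else stays where it was: the chlorine remains on C3, and the methylene carbon with its cyano group remains on C1. You can read all of this from the structures, before any energy enters.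

Now the open questions. How high is the barrier to this shift? And when you say "the barrier", which number do you mean, given that one saddle point can carry several? Let us go through them in turn, from the bare electronic energy onward.

Here is the convention: unless something else is named, an energy here is an electronic energy at ωB97M-V/def2-TZVP on geometries from B3LYP-D3(BJ)/def2-SVP in the gas phase, and a barrier is counted from the reactant at its lowest located minimum. For this shift the calculation finds a barrier in electronic energy above the reactant at its lowest located minimum at ωB97M-V/def2-TZVP//B3LYP-D3(BJ)/def2-SVP in the gas phase that comes to 10.4 kcal/mol.

What happens once zero-point vibration enters? Next comes a barrier in electronic energy with zero-point energy above the reactant at its lowest located minimum at ωB97M-V/def2-TZVP//B3LYP-D3(BJ)/def2-SVP in the gas phase that comes to 8.4 kcal/mol. Take the step to enthalpy, and you meet a barrier in enthalpy above the reactant at its lowest located minimum at ωB97M-V/def2-TZVP//B3LYP-D3(BJ)/def2-SVP in the gas phase that comes to 8.2 kcal/mol. And free energy? With every mode treated as harmonic, you have a barrier in free energy (harmonic, 1 atm) above the reactant at its lowest located minimum at ωB97M-V/def2-TZVP//B3LYP-D3(BJ)/def2-SVP in the gas phase that comes to 8.7 kcal/mol. Does the treatment of the low modes move that figure? Handled after Grimme, they give a barrier in free energy (low modes after Grimme, 1 atm) above the reactant at its lowest located minimum at ωB97M-V/def2-TZVP//B3LYP-D3(BJ)/def2-SVP in the gas phase that comes to 8.7 kcal/mol.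

One choice remains. A standard state is the reference at which each species is taken to stand when its free energy is quoted, and for a dissolved species that reference is a concentration. Switch the harmonic free energy to that reference, and you read a barrier in free energy (harmonic, 1 M) above the reactant at its lowest located minimum at ωB97M-V/def2-TZVP//B3LYP-D3(BJ)/def2-SVP in the gas phase that comes to 8.7 kcal/mol. With the low modes after Grimme on the same reference, the saddle point carries a barrier in free energy (low modes after Grimme, 1 M) above the reactant at its lowest located minimum at ωB97M-V/def2-TZVP//B3LYP-D3(BJ)/def2-SVP in the gas phase that comes to 8.7 kcal/mol.

Where does the step lead? The step shows a reaction energy in electronic energy between the minima at the two ends of the path at B3LYP-D3(BJ)/def2-SVP in the gas phase that comes to -60.9 kcal/mol. It also has a reaction energy in electronic energy between the minima at the two ends of the path at ωB97M-V/def2-TZVP//B3LYP-D3(BJ)/def2-SVP in the gas phase that comes to -58.1 kcal/mol.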